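Student: When somebody quotes "the barrier" for this cycloaddition, which number do they mean?

Tutor: Look at the structures before any number. In `CN(C)C(=O)[CH:3]=[N+:9]=[N-:7]` the carbon C3 carries one hydrogen and a dimethylamide group and is joined to N9, and N9 is joined to the terminal N7. In `COC(=O)[C:8]#[C:2]C(F)(F)F` the alkyne carbon C8 bears the ester group and C2 bears the trifluoromethyl group. C3-C8 forms and N7-C2 forms, so a ring closes, as drawn in `COC(=O)C1=C(C(F)(F)F)N=N[C@H]1C(=O)N(C)C`.

A forecaster who saw only these structures reasoned as follows. The forecaster thought that the amide group would draw electron density from the diazo carbon and make the dipole a weaker nucleophile. That was expected to push the barrier up. The forecaster argued that the ester and trifluoromethyl groups would make the alkyne a better acceptor and would compensate for this. For the reaction energy, the forecaster reasoned that two pi bonds would be traded for two sigma bonds and that much energy should be released.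

Now a convention is needed: unless something else is named, an energy here is an electronic energy at ωB97M-V/def2-TZVP on geometries from B3LYP-D3(BJ)/def2-SVP in the gas phase, and a barrier is counted from the separated molecules. With that settled, the calculation finds a barrier of 11.0 kcal/mol in electronic energy above the separated molecules at ωB97M-V/def2-TZVP//B3LYP-D3(BJ)/def2-SVP in the gas phase. On the height of the climb, the blind forecast of 14.0 kcal/mol for the barrier in electronic energy above the separated molecules at ωB97M-V/def2-TZVP//B3LYP-D3(BJ)/def2-SVP in the gas phase lies 3.0 kcal/mol over the calculated value. For the whole step from reactants to ring, the result is a reaction energy of -57.2 kcal/mol in electronic energy between the separate, relaxed molecules of the two sides at ωB97M-V/def2-TZVP//B3LYP-D3(BJ)/def2-SVP in the gas phase. The blind forecast of -50.0 kcal/mol for the reaction energy in electronic energy between the separate, relaxed molecules of the two sides at ωB97M-V/def2-TZVP//B3LYP-D3(BJ)/def2-SVP in the gas phase lies 7.2 kcal/mol over the calculated value.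

The second question is where the count begins. The two partners can meet in a complex on the way to the saddle point, and from there the same saddle point shows a barrier of 16.7 kcal/mol in electronic energy above the complex of the two partners at ωB97M-V/def2-TZVP//B3LYP-D3(BJ)/def2-SVP in the gas phase. At the level of the geometries themselves, counted from the complex of the two partners the barrier in electronic energy at B3LYP-D3(BJ)/def2-SVP in the gas phase is 10.6 kcal/mol higher than counted from the separated molecules. Keep basis-set superposition in mind: with a double-zeta basis, partners that sit close use each other's basis functions, so the complex and the saddle point both come out a few kcal/mol too low relative to the separated molecules.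

The third question is the level of theory, with the geometries left untouched. Side by side, the barrier in electronic energy above the separated molecules in the gas phase, always with the saddle point and the minima on both sides as optimised at B3LYP-D3(BJ)/def2-SVP, comes to 5.6 kcal/mol at B3LYP-D3(BJ)/def2-SVP, 4.4 kcal/mol at B3LYP-D3(BJ)/6-31G(d), 12.6 kcal/mol at M06-2X/def2-TZVP, 11.5 kcal/mol at ωB97X-D/6-311+G(d,p) and 11.0 kcal/mol at ωB97M-V/def2-TZVP. Taking the shifts one at a time, set against B3LYP-D3(BJ)/def2-SVP, B3LYP-D3(BJ)/6-31G(d)//B3LYP-D3(BJ)/def2-SVP lowers the barrier, counted from the separated molecules, by 1.3 kcal/mol, both in electronic energy in the gas phase. Next, set against B3LYP-D3(BJ)/def2-SVP, M06-2X/def2-TZVP//B3LYP-D3(BJ)/def2-SVP raises the barrier, counted from the separated molecules, by 6.9 kcal/mol, both in electronic energy in the gas phase. Finally, set against B3LYP-D3(BJ)/def2-SVP, ωB97X-D/6-311+G(d,p)//B3LYP-D3(BJ)/def2-SVP raises the barrier, counted from the separated molecules, by 5.9 kcal/mol, both in electronic energy in the gas phase.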